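Two bonds have to form and two have to break in `Cc1ccc[n:6]c1.C1CC1[C:9](=[O:3])[O:2][OH:8]>>Cc1ccc[n+:6]([O-:8])c1.C1CC1[C:9]([OH:3])=[O:2]`: N6-O8 and H8-O3 form, O8-H8 and O8-O2 break.

The step drawn here, read from left to right, is an oxidation of a pyridine at nitrogen to its N-oxide by a peracid.

Read from the structures, O8 leaves the peroxy group of `[O:3]=[C:9]([O:2][OH:8])C1CC1` and ends up on N6 of `Cc1ccc[n:6]c1`, while H8 ends up on O3. In the acid that remains, C9-O3 drops to a single bond and O2-C9 rises to a double bond. The product `Cc1ccc[n+:6]([O-:8])c1` carries a positive formal charge on N6 and a negative one on O8, and `[O:2]=[C:9]([OH:3])C1CC1` keeps its three-membered ring on C9.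

Two questions are open: how high is the barrier of this step, and how far does the number differ from level to level? The saddle point and the minima on both sides were optimised at B3LYP-D3(BJ)/def2-SVP, and every other level here is a single point on those geometries.

Start with the level of the optimisation. Unless something else is named, barriers are counted from the separated molecules and given in electronic energy, in the gas phase, at B3LYP-D3(BJ)/def2-SVP. The calculation arrives at a barrier that comes to 11.5 kcal/mol in electronic energy above the separated molecules at B3LYP-D3(BJ)/def2-SVP in the gas phase. Beside it stands a reaction energy of -26.1 kcal/mol in electronic energy between the separate, relaxed molecules of the two sides at B3LYP-D3(BJ)/def2-SVP in the gas phase.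

What does B3LYP/def2-SVP give on the basis set of the optimisation? The saddle point carries a barrier that comes to 14.2 kcal/mol in electronic energy above the separated molecules at B3LYP/def2-SVP//B3LYP-D3(BJ)/def2-SVP in the gas phase. The step comes with a reaction energy of -25.8 kcal/mol in electronic energy between the separate, relaxed molecules of the two sides at B3LYP/def2-SVP//B3LYP-D3(BJ)/def2-SVP in the gas phase. What is the shift? From B3LYP-D3(BJ)/def2-SVP to B3LYP/def2-SVP//B3LYP-D3(BJ)/def2-SVP the barrier, counted from the separated molecules, rises by 2.7 kcal/mol; both barriers are in electronic energy in the gas phase.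

Next comes another basis set, in B3LYP-D3(BJ)/def2-TZVP. Here the saddle point carries a barrier that comes to 13.1 kcal/mol in electronic energy above the separated molecules at B3LYP-D3(BJ)/def2-TZVP//B3LYP-D3(BJ)/def2-SVP in the gas phase. Beside it stands a reaction energy of -25.3 kcal/mol in electronic energy between the separate, relaxed molecules of the two sides at B3LYP-D3(BJ)/def2-TZVP//B3LYP-D3(BJ)/def2-SVP in the gas phase. And the shift for this pair of levels? From B3LYP-D3(BJ)/def2-SVP to B3LYP-D3(BJ)/def2-TZVP//B3LYP-D3(BJ)/def2-SVP the barrier, counted from the separated molecules, rises by 1.6 kcal/mol; both barriers are in electronic energy in the gas phase.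

Two further levels remain, and the first of them keeps the basis set of the optimisation: what does ωB97X-D/def2-SVP give? The calculation has a barrier that comes to 19.7 kcal/mol in electronic energy above the separated molecules at ωB97X-D/def2-SVP//B3LYP-D3(BJ)/def2-SVP in the gas phase. The step comes with a reaction energy of -26.3 kcal/mol in electronic energy between the separate, relaxed molecules of the two sides at ωB97X-D/def2-SVP//B3LYP-D3(BJ)/def2-SVP in the gas phase. How large is the shift here? From B3LYP-D3(BJ)/def2-SVP to ωB97X-D/def2-SVP//B3LYP-D3(BJ)/def2-SVP the barrier, counted from the separated molecules, rises by 8.2 kcal/mol; both barriers are in electronic energy in the gas phase.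

One level remains, with a basis set of another family. On these geometries the saddle point carries a barrier that comes to 18.7 kcal/mol in electronic energy above the separated molecules at ωB97X-D/6-311+G(d,p)//B3LYP-D3(BJ)/def2-SVP in the gas phase. Beside it stands a reaction energy of -26.6 kcal/mol in electronic energy between the separate, relaxed molecules of the two sides at ωB97X-D/6-311+G(d,p)//B3LYP-D3(BJ)/def2-SVP in the gas phase. What remains is the shift for this level. From B3LYP-D3(BJ)/def2-SVP to ωB97X-D/6-311+G(d,p)//B3LYP-D3(BJ)/def2-SVP the barrier, counted from the separated molecules, rises by 7.2 kcal/mol; both barriers are in electronic energy in the gas phase.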